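In `C[N+:3](C)([O-:8])[CH2:1]/[CH:6]=[CH:9]/c1cccc(F)c1>>C[N:3](C)[O:8][C@@H:9](c1cccc(F)c1)[CH:6]=[CH2:1]`, the bond to be made is C9-O8 and the bond to be broken is C1-N3. As drawn, from left to right, this step is a [2,3]-Meisenheimer rearrangement of an allylic amine oxide.

What is the starting molecule? `C[N+:3](C)([O-:8])[CH2:1]/[CH:6]=[CH:9]/c1cccc(F)c1` is neutral overall, with a formal positive charge on N3 and a formal negative charge on O8. N3 carries two methyl groups, O8 and the methylene carbon C1. C1 is joined to C6, and C6 is double-bonded to C9, with the double bond drawn trans.

What sits at the atom that receives oxygen? C9 carries one hydrogen and a phenyl ring with fluorine in the meta position.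

What is the product? `[CH2:1]=[CH:6][C@@H:9]([O:8][N:3](C)C)c1cccc(F)c1` has no formal charges. O8 stands between N3 and C9, and C9 is now a stereocentre with one configuration drawn.

What becomes of the carbon chain? C9-C6 drops to a single bond and C6-C1 rises to a double bond, which leaves C1 as a terminal methylene end.

One level serves throughout, B3LYP-D3(BJ)/def2-SVP, and the energies are electronic; nothing was optimised in a solvent model: the gas-phase geometries are kept, and the energy in such a model is computed on them as they are; as its zero a barrier has the reactant at its lowest located minimum. This step has a barrier of 9.2 kcal/mol in the gas phase and one of 13.8 kcal/mol in a conductor-like polarizable continuum model of acetonitrile, a shift of +4.6 kcal/mol with the change of medium. Looking at all 45 counted steps of this class, the median shift of the barrier is +4.3 kcal/mol; eight of ten lie between +2.0 kcal/mol and +5.6 kcal/mol; this step is one of the counted; it lies within that span. Should a further step of the class come up, add 4.3 kcal/mol to the value in the gas phase, and the result estimates that step's barrier in the conductor-like model of acetonitrile, the margin being 2.3 kcal/mol (so far does the span reach from its median); the margin takes up the spread of the shift: how near a continuum model comes to a real solvent is another matter; the margin of this class is larger than half of its median shift (2.3 kcal/mol against 4.3 kcal/mol): in eight of ten counted steps the barrier shifts the same way, by +2.0 kcal/mol at one end and +5.6 kcal/mol at the other. With this step's own numbers the rule reads 9.2 kcal/mol plus 4.3 kcal/mol, or 13.5 kcal/mol; computed in the conductor-like model of acetonitrile, the barrier is 13.8 kcal/mol, a distance of 0.3 kcal/mol, inside the margin; with nothing added the gap would be 4.6 kcal/mol. With the geometries unchanged, a better level, ωB97M-V/def2-TZVP, gives this step a gas-phase barrier of 20.4 kcal/mol.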